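In this case the forecaster had the drawn structures, the bonds that change, the level and the medium in front of it, and it saw no number of the calculation. The reaction as drawn was this: `c1(-c2ccc([nH]2)-c2cc3c(o2)c(cc(Cl)c3)Cl)cc(C)c(cc1C)[C@:4]([NH2+:1]CCC)([O-:8])OCC(F)(F)F.c1c[nH:3][c:6](cc1)=[O:7]>>c1(C)c([C@@:4](OCC(F)(F)F)([OH:8])[NH:1]CCC)cc(C)c(-c2[nH]c(cc2)-c2oc3c(cc(Cl)cc3Cl)c2)c1.c1c[n:3][c:6](cc1)[OH:7]`. On the left, N1 carries a positive formal charge and O8 a negative one, and both atoms stand on C4. H1 sits on N1, and H3 sits on N3 of the pyridone. Two bonds form, O8-H3 and H1-O7, and two bonds break, N1-H1 and N3-H3.

The drawing shows a proton relay through 2-pyridone which converts a zwitterionic tetrahedral adduct into the neutral form.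

The forecaster pictured the pyridone bridging N1 and O8 as a two-way shuttle. The forecaster reasoned that separated charges on neighbouring atoms would be very costly in the gas phase, so the reactants should lie high in energy. The forecaster judged that high-lying reactants and a preorganised ring for both transfers would keep the barrier down. It expected lost zero-point energy in the moving modes to bring the barrier down further on the free-energy scale. The forecaster expected O8 to pull hard on H3, which should leave a very basic O7 to take H1 from N1. It expected a strongly downhill step, and it reasoned that the transition state should come early with respect to H1. H1 should then sit nearer N1, with N1-H1 stretched beyond a normal ammonium length. The H1-O7 contact should be tight at the saddle point.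

A neural network potential named OrbMol v2 supplied both geometries and energies. The measure is gas-phase free energy (Grimme's treatment of low modes, 1 atm and 298 K), from the path's first minimum; at the start of the path the molecules form one complex.

The calculation arrives at a 2.0 kcal/mol barrier. The blind forecast of 3.0 kcal/mol for the barrier turned out 1.0 kcal/mol too high. The step as drawn comes with a -2.4 kcal/mol reaction energy, from the first minimum to the last, with the products still together as one complex. At this level, and between those minima, the step is less downhill than the forecaster expected. One arrangement and conformer of the partners was followed, and a lower one is not ruled out.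

The geometries come next, beginning on the reactant side, which shows N1-H1 measuring 1.05 Å in the path's first minimum and N3-H3 at 1.05 Å in the path's first minimum. On how far each bond has changed, the bond orders are Wiberg values, from GFN2-xTB. Turning to H3, the transition state has N3-H3 of length 1.35 Å at the transition state and O8-H3 at 1.15 Å at the transition state. Its two bonds carry a bond order of 0.36 for N3-H3 and a bond order of 0.50 for O8-H3. The product side has O8-H3 measuring 0.99 Å in the path's last minimum. The two carbon-oxygen bonds at the transition state show a bond order of 1.11 for C4-O8 at the transition state and a bond order of 1.38 for O7-C6.

That leaves H1. At N1, the computed saddle point has N1-H1 of length 1.12 Å at the saddle. The forecast of 1.17 Å for N1-H1 proved 0.05 Å too long. The same bond carries a bond order of 0.66 for N1-H1. Of the two bonds to nitrogen, N3-H3 in the transition structure, 1.35 Å, is longer than N1-H1, 1.12 Å.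

O7 comes next, and the product side has H1-O7 of length 1.00 Å at the product end. The saddle point carries a bond order of 0.23 for H1-O7 in the transition state, and the computed structure has H1-O7 measuring 1.44 Å at the saddle point. The forecast of 1.40 Å for H1-O7 was 0.04 Å too short. The potential was built to copy ωB97M-V in def2-TZVPD. A fit to DFT on related steps lowered the energy of the saddle point by three tenths of a kcal/mol.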